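Which bonds have to be made and broken in `C[Si:8](C)(C)[O:3]/[CH:9]=[CH:7]\[CH:2]=[N:5]\C(F)(F)F>>C[Si:8](C)(C)[N:5](C(F)(F)F)/[CH:2]=[CH:7]\[CH:9]=[O:3]`? N5-Si8 has to form and O3-Si8 has to break.

The step drawn here, read from left to right, is a 1,5-shift of a silyl group from oxygen to nitrogen.

What sits at these atoms in the reactant? Si8 bears three methyl groups and is joined to O3. O3 is bonded to C9, and a chain of three carbons, each with one hydrogen, runs from C9 through C7 to C2. C7-C9 is drawn as a double bond and C2-C7 as a single bond. N5 is the nitrogen of an imine: it is double-bonded to C2 and carries a trifluoromethyl group.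

How do the drawn bonds between O3 and N5 change? C7-C9 drops to a single bond and C2-C7 rises to a double bond. N5-C2 drops to a single bond and C9-O3 rises to a double bond.

What is new in the product? C9 is now an aldehyde carbon, with O3 as its oxygen. N5 now bears Si8, the trifluoromethyl group and C2, each through a single bond.

Gas phase, electronic energies, barriers from the reactant at its lowest located minimum; the geometries come from B3LYP-D3(BJ)/def2-SVP.

-2.4 kcal/mol: by so much this step's barrier moves from B3LYP/def2-SVP, 18.2 kcal/mol, to B3LYP-D3(BJ)/def2-SVP, 15.8 kcal/mol.

In its class, 64 steps computed alike, the same change comes to -1.5 kcal/mol in the median and to between -4.2 kcal/mol and -0.7 kcal/mol in eight of ten: this step lies inside that span.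

A median move of -1.5 kcal/mol is less than the scatter around it: the allowance counts for more than the median; the barrier at B3LYP-D3(BJ)/def2-SVP of a next step computed alike is estimated by its barrier at B3LYP/def2-SVP with the class's median added, give or take 2.7 kcal/mol: it held in eight of ten or more of these steps.

If nothing is added, this step's barrier at B3LYP/def2-SVP is 2.4 kcal/mol off the one at B3LYP-D3(BJ)/def2-SVP; the class's median added gives a sum of 16.7 kcal/mol, 0.9 kcal/mol away: within the allowance.

This step is one of the 64 steps counted.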